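Question: for the rearrangement `C/[CH:8]=[CH:4]/[CH2:7][O:3]/[CH:1]=[CH:9]\c1ccoc1>>C[C@@H:8]([CH:4]=[CH2:7])[C@H:9](c1ccoc1)[CH:1]=[O:3]`, what does "the barrier" mean, and which numbers may be quoted for it?

Read the drawn structures to begin with. C8 carries a methyl group and is double-bonded to C4. C7 is a methylene carbon that links C4 to the ether oxygen O3. Beyond the oxygen stands the C1-C9 double bond, and C9 bears a furyl ring. In the step C9-C8 forms and O3-C7 breaks. C1-O3 rises to a double bond, and so does C7-C4. C9-C1 drops to a single bond, and so does C4-C8. The reacting atoms form a ring of six atoms at the transition state, in the chair shape, and the product is the aldehyde `C=C[C@H](C)[C@@H](C=O)c1ccoc1`.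

The forecaster reasoned that the methyl group on C8 would add only slightly to the barrier of the unsubstituted parent. It reasoned that the furyl group on C9 should stabilise radical-like character developing there, so that the barrier would come out below the parent's. For the reaction energy the forecaster argued that the new carbonyl bond should outweigh the enol ether double bond. It expected the lost conjugation of the furyl ring to take back part of that release.

Now an energy is needed, and a convention with it: energies are given in electronic energy at ωB97M-V/def2-TZVP//B3LYP-D3(BJ)/def2-SVP in the gas phase, unless something else is named, and a barrier is counted from the reactant at its lowest located minimum. The calculation finds a 30.4 kcal/mol barrier in electronic energy above the reactant at its lowest located minimum at ωB97M-V/def2-TZVP//B3LYP-D3(BJ)/def2-SVP in the gas phase. On this climb, the blind forecast of 25.0 kcal/mol for the barrier in electronic energy above the reactant at its lowest located minimum at ωB97M-V/def2-TZVP//B3LYP-D3(BJ)/def2-SVP in the gas phase was 5.4 kcal/mol too low. Regarding the balance between the two sides, the blind forecast of -16.0 kcal/mol for the reaction energy in electronic energy between the separate, relaxed molecules of the two sides at ωB97M-V/def2-TZVP//B3LYP-D3(BJ)/def2-SVP in the gas phase was 3.2 kcal/mol too low.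

The kind of energy comes next. With vibrations in their ground state counted, the saddle point has a 28.9 kcal/mol barrier in electronic energy with zero-point energy above the reactant at its lowest located minimum at ωB97M-V/def2-TZVP//B3LYP-D3(BJ)/def2-SVP in the gas phase. Thermal terms lead to a 28.5 kcal/mol barrier in enthalpy above the reactant at its lowest located minimum at ωB97M-V/def2-TZVP//B3LYP-D3(BJ)/def2-SVP in the gas phase. The free energy of activation is the difference in free energy between the saddle point and the reactant, with enthalpy and entropy both counted at a chosen temperature and standard state. For this step it is a 31.1 kcal/mol barrier in free energy (harmonic, 1 atm) above the reactant at its lowest located minimum at ωB97M-V/def2-TZVP//B3LYP-D3(BJ)/def2-SVP in the gas phase. Treating the soft vibrations differently yields a 30.1 kcal/mol barrier in free energy (low modes after Grimme, 1 atm) above the reactant at its lowest located minimum at ωB97M-V/def2-TZVP//B3LYP-D3(BJ)/def2-SVP in the gas phase. With the other standard state the same treatment yields a 30.1 kcal/mol barrier in free energy (low modes after Grimme, 1 M) above the reactant at its lowest located minimum at ωB97M-V/def2-TZVP//B3LYP-D3(BJ)/def2-SVP in the gas phase.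

The level of theory is the remaining choice. On unchanged geometries, the barrier in electronic energy above the reactant at its lowest located minimum in the gas phase, always with the saddle point and the minima on both sides as optimised at B3LYP-D3(BJ)/def2-SVP, comes to 23.7 kcal/mol at B3LYP-D3(BJ)/def2-SVP, 31.0 kcal/mol at M06-2X/6-31G(d), 29.1 kcal/mol at ωB97X-D/6-311+G(d,p), 31.2 kcal/mol at ωB97X-D/def2-SVP and 30.4 kcal/mol at ωB97M-V/def2-TZVP. As one such step between levels, set against B3LYP-D3(BJ)/def2-SVP, ωB97X-D/6-311+G(d,p)//B3LYP-D3(BJ)/def2-SVP raises the barrier, counted from the reactant at its lowest located minimum, by 5.4 kcal/mol, both in electronic energy in the gas phase.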